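In the step `O=c1o[c:6](C(F)(F)F)[cH:7][cH:1][cH:5]1.CS[C:9]#[CH:2]>>CS[C:9]1=[CH:2][C@@H:5]2C(=O)O[C@@:6]1(C(F)(F)F)[CH:7]=[CH:1]2`, which bonds are made and which are broken, between which labelled atoms? The step drawn here, read from left to right, is a Diels-Alder reaction of a 2-pyrone with an alkyne.

Two bonds have to be made, C5-C2 and C6-C9, and no pair of atoms bonded on the left comes apart on the right. The left side holds two molecules. The pyrone is a six-membered ring of five carbons and one oxygen, and one of those carbons carries the carbonyl oxygen. Within that ring, C5 is bonded to the carbonyl carbon and C6 to the ring oxygen, while C7 and C1 link C6 to C5. C5, C1 and C7 each carry one hydrogen, and C6 carries the trifluoromethyl group. The alkyne has its triple bond between C2 and C9: C2 carries one hydrogen, and C9 carries a sulfur that bears a methyl group. The right side holds one molecule, a bicyclic lactone with C5 and C6 as its bridgeheads. Three bridges of two atoms each join them: C2 and C9, C1 and C7, and the carbonyl carbon with the ring oxygen. C2-C9 is a double bond in the product. C1-C7 rises to a double bond, while C5-C1 and C7-C6 each drop to a single bond. In the product, C6 is bonded to the ring oxygen, C7, C9 and the trifluoromethyl carbon, and C5 to the carbonyl carbon, C1, C2 and its hydrogen. Both bridgeheads are drawn as stereocentres.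

All energies are electronic energies in the gas phase; reaction energies are differences between the separate, relaxed molecules of the two sides; one set of geometries, optimised at B3LYP-D3(BJ)/def2-SVP, serves both levels. The reaction energy of this step is -28.6 kcal/mol at B3LYP/def2-SVP, -38.9 kcal/mol at B3LYP-D3(BJ)/def2-SVP; the shift is -10.3 kcal/mol. For this class (389 counted steps), the median shift is -9.0 kcal/mol and eight of ten fall between -10.6 kcal/mol and -7.8 kcal/mol; this step is among those counted and lies inside that span. With a further step of this class in hand, the reaction energy at B3LYP-D3(BJ)/def2-SVP is estimated as the one at B3LYP/def2-SVP less 9.0 kcal/mol, give or take 1.6 kcal/mol, as far as that span reaches from the median; it is the shift's spread that the margin measures: how near either level comes to the true value is another matter. Applied to this step, the rule turns -28.6 kcal/mol into -37.6 kcal/mol (less 9.0 kcal/mol), where B3LYP-D3(BJ)/def2-SVP gives -38.9 kcal/mol; the two values lie 1.3 kcal/mol apart, inside the margin.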